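`c1cc(nc2ccccc12)-c1c2C[CH2:5][N:1]([C:2](=[O:4])[c:3]3ccc(cc3)F)[C@H:6](C)c2no1`

Start with the rings: a quinoline is joined by a single bond to an isoxazole, and the isoxazole shares an edge with a partly saturated ring that holds the nitrogen N1. Beside N1 in that ring stand C5, a plain methylene, and C6, a branched carbon that carries a methyl and is bonded to the isoxazole. On N1 sits a fluorobenzoyl group, whose carbonyl carbon C2 bears O4 and links through C3 to a benzene ring with fluorine para to C3. You asked what it costs to swing that group around on the nitrogen.

`c1cc(nc2ccccc12)-c1c2C[CH2:5][N:1]([C:2](=[O:4])[c:3]3ccc(cc3)F)[C@H:6](C)c2no1`

The moving part is C2-N1, the bond between the carbonyl carbon and the ring nitrogen. The step is a turn about the bond from carbon to nitrogen of a tertiary amide. The nitrogen end of this bond holds C5 and C6, and the carbon end holds O4 and C3. Energies and geometries were taken from a neural network potential named OrbMol v2.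

A forecaster saw only the drawing and the motion. The forecaster took the main cost to be the nitrogen lone pair leaving conjugation with the carbonyl. It reasoned that the fluorophenyl group competed for the carbonyl, which weakened the amide bond compared with a simple alkyl amide, and it gave the para fluorine little weight. It judged that crowding at C6 strained the planar form and that twisting relieved part of this, and with nothing around the molecule to stabilise the polar planar form, it placed the barrier under those of small amides. It put the crowded C6 beside the compact O4 at the outset, with C5 facing the aryl ring, and reasoned that at the finish the branched carbon faced the bulkier aryl ring at a little cost, partly offset by the aryl twisting further, which placed the finish above the outset. At the top it pictured a pyramidal nitrogen and a C2-N1 bond stretched by the loss of its partial double character.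

Now take the energies. The zero is the first minimum, in gas-phase electronic energy, unless said otherwise. The path crosses a 12.3 kcal/mol barrier in electronic energy. The path was traced from a single starting conformer. The finish faces a return barrier of 13.4 kcal/mol in electronic energy. The end lies 1.1 kcal/mol below the start in electronic energy. In free energy at 298 K, end minus start is -0.4 kcal/mol. The same crossing carries a barrier of 13.0 kcal/mol in free energy at 298 K, Grimme's treatment of low modes. The potential aims to copy ωB97M-V in def2-TZVPD.

Next, read the geometry atom by atom. C2-N1 comes to 1.44 Å at the top, against 1.37 Å at the outset and 1.37 Å at the finish. At the top C2-O4 comes to 1.21 Å; it is 1.22 Å at the outset and 1.22 Å at the finish. C2-C3 measures 1.49 Å at the top, against 1.50 Å at the outset and 1.50 Å at the finish. C2-C3 turns as well on the way. The total of the bond angles around N1 moves from 360° through about 340° at the top to 354°.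

Both torsion angles track the turn. The torsion angle O4-C2-N1-C5 reads 62° at the top, against about 170° at the outset and about 0° at the finish. The torsion angle O4-C2-N1-C6 is about -5° at the outset, -68° at the top and about -155° at the finish. The side of O4 is held by C6 at the outset and by C5 at the finish. At the top C6 and C5 straddle the carbonyl plane and lean toward O4. Just one of the two paths over the top was computed.

Now set the forecast beside these numbers. The guess of 14.0 kcal/mol for the barrier in electronic energy turned out 1.7 kcal/mol too high. The guess of 0.9 kcal/mol for end minus start in electronic energy ended up 2.0 kcal/mol too high. For the axis at the transition state the guess, 1.44 Å, equals what was computed.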